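Student: What happens when these two molecules meet, `C1COC([C:7]#[N+:9][S-:8])O1.C[C:5](C)=[N:3]CC#N>>C[C:5]1(C)[S:8][N:9]=[C:7](C2OCCO2)[N:3]1CC#N`, and how high is the barrier?

Tutor: Let us start with the frontier orbitals, and for that the two molecules need names: partner A is `[S-:8][N+:9]#[C:7]C1OCCO1`, which bears C7, S8 and N9, and partner B is `C[C:5](C)=[N:3]CC#N`, which bears N3 and C5. The calculation places the HOMO of partner A at -6.0 eV at B3LYP-D3(BJ)/def2-SVP and the HOMO of partner B at -7.1 eV at B3LYP-D3(BJ)/def2-SVP. On the empty side stand the LUMO of partner A at -0.7 eV at B3LYP-D3(BJ)/def2-SVP and the LUMO of partner B at -0.6 eV at B3LYP-D3(BJ)/def2-SVP. Which pairing of a filled orbital with an empty one has the narrower gap? The gap from the HOMO of partner A to the LUMO of partner B at B3LYP-D3(BJ)/def2-SVP, 5.4 eV, is smaller than the gap from the HOMO of partner B to the LUMO of partner A at B3LYP-D3(BJ)/def2-SVP, 6.4 eV.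

Now turn to the drawn structures.

As drawn, from left to right, this step is a 1,3-dipolar cycloaddition of a nitrile sulfide to an imine.

In partner A, a chain runs from C7 through N9 to S8, with C7 triple-bonded to N9, a formal positive charge on N9 and a formal negative charge on S8. Partner A also carries a five-membered ring with two oxygen atoms. In partner B, C5 bears two methyl groups and is double-bonded to N3, and N3 carries a methylene group that bears the cyano group. Two bonds form, C7-N3 and S8-C5. In the same step, C7-N9 drops to a double bond and N3-C5 drops to a single bond. The product, `CC1(C)SN=C(C2OCCO2)N1CC#N`, holds a second five-membered ring.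

One convention before we go on: bond orders are Wiberg bond orders in the IAO basis and charges are IAO charges, at B3LYP-D3(BJ)/def2-SVP. How long are the two new bonds at the saddle point, and how far has each one come? The optimised structure has C7-N3 at 2.03 Å and S8-C5 at 2.89 Å at the transition state. The product end has C7-N3 measuring 1.39 Å at the product end of the path and S8-C5 measuring 1.88 Å. In terms of bond order, the saddle point has C7-N3 with a bond order of 0.34 at the transition state and S8-C5 with a bond order of 0.18. The two old multiple bonds stand at C7-N9 with a bond order of 2.19 and N3-C5 with a bond order of 1.64. Expressed as progress, C7-N3 has covered 29% of the way to its product bond order, and S8-C5 has covered 20% of the way to its product bond order. Where, then, does the saddle point lie between the two ends? On average the two forming bonds stand at 25% of their change in bond order, and this is an early transition state.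

Now for the energies. Unless the sentence names something else, read every energy as electronic energy at ωB97M-V/def2-TZVP on geometries from B3LYP-D3(BJ)/def2-SVP in the gas phase and every barrier as measured from the separated molecules. What does it cost to bend each partner into its shape at the saddle point? The electronic distortion energy of partner B at B3LYP-D3(BJ)/def2-SVP in the gas phase, 3.6 kcal/mol, is smaller than that of partner A, 14.5 kcal/mol. Against that cost, the calculation sets an electronic interaction energy of -23.6 kcal/mol between the two distorted partners at the transition state at B3LYP-D3(BJ)/def2-SVP in the gas phase.

So how high is the barrier you asked about? The calculation gives a 1.0 kcal/mol barrier at ωB97M-V/def2-TZVP//B3LYP-D3(BJ)/def2-SVP in the gas phase, in electronic energy, above the separated molecules. Next to it stands a 12.4 kcal/mol barrier at ωB97M-V/def2-TZVP//B3LYP-D3(BJ)/def2-SVP in the gas phase, in electronic energy, above the complex of the two partners. And where does the step end? Its end comes with a reaction energy of -49.0 kcal/mol at ωB97M-V/def2-TZVP//B3LYP-D3(BJ)/def2-SVP in the gas phase, in electronic energy, between the separate, relaxed molecules of the two sides.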